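Student: When people quote "the barrier" of this step, which number do they mean?

Tutor: Let us take the drawing before any number. The two molecules are `c1csc([C:4]#[N+:8][O-:1])c1` and `C=CC[CH:9]=[CH2:6]`. In the first, C4 carries a thiophene ring and is triple-bonded to N8, which has a positive formal charge; N8 in turn carries O1, which has a negative formal charge. In the second, C9 and C6 are joined by a double bond: C6 is a methylene end, and C9 bears an allyl group whose own double bond stays as drawn through the whole step. The molecules combine to `C=CC[C@H:9]1[CH2:6][O:1][N:8]=[C:4]1c1cccs1`. Two bonds form, C4-C9 and O1-C6. C9-C6 drops to a single bond, and C4-N8 drops to a double bond. C4, N8, O1, C6 and C9 make up the new ring of five atoms in the product.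

The step drawn here, read from left to right, is a 1,3-dipolar cycloaddition of a nitrile oxide to an alkene.

Between the two ends of this path stands one saddle point. How high does it stand? What number does each kind of energy give for that same point? And where does the step end?

Here the level is ωB97M-V/def2-TZVP//B3LYP-D3(BJ)/def2-SVP in the gas phase, energies are told in electronic energy and a barrier is measured from the separated molecules, save where something else is named. At the bare electronic energy, the step has a barrier of 13.7 kcal/mol in electronic energy above the separated molecules at ωB97M-V/def2-TZVP//B3LYP-D3(BJ)/def2-SVP in the gas phase. Now let us walk from one kind of energy to the next, keeping the same saddle point in view.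

Zero-point energy is the next stop, and there the step has a barrier of 14.5 kcal/mol in electronic energy with zero-point energy above the separated molecules at ωB97M-V/def2-TZVP//B3LYP-D3(BJ)/def2-SVP in the gas phase. The barrier, counted from the separated molecules, moves by 0.8 kcal/mol when electronic energy with zero-point energy takes the place of electronic energy at B3LYP-D3(BJ)/def2-SVP in the gas phase: the two values count as about the same. Enthalpy is the stop after that, with a barrier of 14.1 kcal/mol in enthalpy above the separated molecules at ωB97M-V/def2-TZVP//B3LYP-D3(BJ)/def2-SVP in the gas phase. The barrier, counted from the separated molecules, moves by 0.4 kcal/mol when enthalpy takes the place of electronic energy at B3LYP-D3(BJ)/def2-SVP in the gas phase: the two values count as about the same.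

Then comes free energy. Taken at a stated temperature and standard state, this quantity for a step is the difference between the transition state and the starting molecules, and it enters the rate of the step. For our saddle point, the calculation finds a barrier of 25.5 kcal/mol in free energy (harmonic, 1 atm) above the separated molecules at ωB97M-V/def2-TZVP//B3LYP-D3(BJ)/def2-SVP in the gas phase. The barrier, counted from the separated molecules, rises by 11.8 kcal/mol when free energy (harmonic, 1 atm) takes the place of electronic energy at B3LYP-D3(BJ)/def2-SVP in the gas phase.

The treatment of the low modes is the next setting, and with it the step has a barrier of 27.1 kcal/mol in free energy (low modes after Grimme, 1 atm) above the separated molecules at ωB97M-V/def2-TZVP//B3LYP-D3(BJ)/def2-SVP in the gas phase. The barrier, counted from the separated molecules, rises by 13.4 kcal/mol when free energy (low modes after Grimme, 1 atm) takes the place of electronic energy at B3LYP-D3(BJ)/def2-SVP in the gas phase.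

The standard state is the remaining setting. With that change, the step has a barrier of 23.6 kcal/mol in free energy (harmonic, 1 M) above the separated molecules at ωB97M-V/def2-TZVP//B3LYP-D3(BJ)/def2-SVP in the gas phase, and beside it stands a barrier of 25.2 kcal/mol in free energy (low modes after Grimme, 1 M) above the separated molecules at ωB97M-V/def2-TZVP//B3LYP-D3(BJ)/def2-SVP in the gas phase.

Where, then, does the step lead? The path has a -45.9 kcal/mol reaction energy in electronic energy between the minima at the two ends of the path at ωB97M-V/def2-TZVP//B3LYP-D3(BJ)/def2-SVP in the gas phase. The step shows a -37.1 kcal/mol reaction energy in electronic energy between the minima at the two ends of the path at B3LYP-D3(BJ)/def2-SVP in the gas phase.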